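At the reactant end of the path, before any bond has started to change, the molecule is an aryl imidate, and the step is drawn as `C/[N:8]=[C:7](\C)[O:3][c:4]1ccccc1Br>>C[N:8]([C:7](C)=[O:3])[c:4]1ccccc1Br`. The step drawn here, read from left to right, is a Chapman rearrangement.

The reactant is best read outward from C7. This carbon carries a methyl group, a double bond to N8 and a single bond to O3. N8 is bonded to C7 and to a methyl group of its own, and it carries nothing else. O3 is a bridging oxygen, bonded to C7 on one side and to C4 on the other. C4 belongs to the aryl group, a benzene ring of six carbon atoms. Of the two ring carbons directly bonded to C4, one bears a bromine atom and the other bears a hydrogen atom, so the bromine stands ortho to C4. The remaining ring carbons carry hydrogen as well. Neither structure has a formal charge.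

Setting the two structures side by side gives the changes in bonding. The C4-O3 bond breaks. The C4-N8 bond forms, so one bond forms and one breaks in this step, and both of them end at C4. The aryl group therefore leaves O3 and arrives on N8, and C4 exchanges an oxygen neighbour for a nitrogen neighbour. The O3-C7 bond rises to a double bond. The C7-N8 bond drops to a single bond. The four atoms C4, O3, C7 and N8 carry all of this change. The methyl group on C7 stays on C7, the methyl group on N8 stays on N8, and the bromine stays on its ring carbon.

The product is an isomer of the reactant, and it is an amide. C7 is now a carbonyl carbon, bearing the methyl group, the oxygen O3 and the nitrogen N8. N8 is bonded to three carbon atoms: its methyl carbon, C7 and C4. The bromine now stands ortho to the ring carbon that carries nitrogen.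

At B3LYP-D3(BJ)/def2-SVP in the gas phase: electronic energies, counted from the minimum at the reactant end of the path; a bond's progress is the share made of its change in Wiberg bond order between the path's two ends. 38.6 kcal/mol is the barrier, -17.9 kcal/mol the reaction energy. At the saddle point C4-N8 measures 1.79 Å (bond order 0.53) and C4-O3 measures 1.66 Å (bond order 0.61). The 111 steps of its class, computed alike, have a median of 46% for how far the two forming and breaking bonds have come at the saddle point, and eight of ten lie between 45% and 47%; here it is 46% on the mean: this step lies at that median. Halved at the median of their reaction energies, -18.7 kcal/mol, these steps show a median of 46% at the saddle points of the more downhill half and of 46% in the other half: within a point of each other: in this class the two halves do not part; this step is of the less downhill half. Three classes, computed alike and ordered by their median reaction energies, each with that median and, behind it, the median of how far the bonds have come at its saddle points: 153 steps of the kind a 1,3-dipolar cycloaddition of an azide to an alkyne: -66.5 kcal/mol, 22%; this step's own class, 111 steps: -18.7 kcal/mol, 46%; 382 steps of the kind a cheletropic loss of carbon monoxide from a cyclic ketone to a diene: +28.9 kcal/mol, 58%. A next step of this step's class has one point to allow for around the class's median: eight of ten or more of its steps keep within that.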